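A: The forecaster saw the two drawn structures, the list of bonds that change, and the method and medium. It saw no energy, no length and no geometry from the calculation.

B: What do the structures themselves say?

A: The reactant is `[H]/N=C(\C)[CH2:8][C:9](=O)[C-:1]=[NH2+:4]`, the product `[H]/N=C(\C)[CH2:8][C:1](=[C:9]=O)[NH2:4]`. C1 carries a formal negative charge and N4 a formal positive one. C9 is the carbonyl carbon, and it stands between C1 and the methylene carbon C8. In the step C8-C1 forms and C8-C9 breaks. C8, C9 and C1 are the three atoms of the ring at the transition state.

B: How did the forecaster get from there to a barrier?

A: The forecaster pictured C8 sliding across from C9 to C1 while partly bonded to both carbons. It reasoned that the amino nitrogen N4 feeds electrons into C1, so that the starting material should already be stabilised. The forecaster thought that this donation would have to let go in part as C8 comes near, and that this would cost energy. The forecaster judged that the migrating methylene would give the bridged arrangement no special help. A barrier of middling height was therefore expected.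

B: And the geometry?

A: The forecaster expected the two partial bonds to be alike in length. It reasoned that C1 would accept the incoming carbon reluctantly, so that the forming bond should be the longer one. The forecaster thought that the transition state would lie centrally on the path.

B: Then the calculation. What does the saddle point look like?

A: The path has a single stage. The calculation gives lengths of 2.11 Å for C8-C1 and 1.97 Å for C8-C9 at the transition state. For reference, it gives C8-C9 measuring 1.54 Å at the reactant end of the path, and C8-C1 measuring 1.52 Å at the product end of the path.

B: How far have the bonds changed there?

A: A word on definitions: the bond orders are of Wiberg's kind, in the IAO basis and the charges are IAO charges, at B3LYP-D3(BJ)/def2-SVP. By that count, C8-C1 has made 34% of its change in bond order at the transition state, and C8-C9 has made 59% of its change in bond order. Over both, the two forming and breaking bonds have made 46% of their change in bond order on average.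

B: Now the height. What is the convention?

A: For the energies, barriers are counted from the minimum at the reactant end of the path; unless something else is named they are given in electronic energy, in the gas phase, at ωB97M-V/def2-TZVP//B3LYP-D3(BJ)/def2-SVP. The calculation gives a 24.0 kcal/mol barrier in electronic energy above the minimum at the reactant end of the path at ωB97M-V/def2-TZVP//B3LYP-D3(BJ)/def2-SVP in the gas phase. It also gives a reaction energy of -19.0 kcal/mol in electronic energy between the minima at the two ends of the path at ωB97M-V/def2-TZVP//B3LYP-D3(BJ)/def2-SVP in the gas phase.

B: Item by item, then. The barrier?

A: On the barrier: the blind forecast of 22.0 kcal/mol for the barrier in electronic energy above the minimum at the reactant end of the path at ωB97M-V/def2-TZVP//B3LYP-D3(BJ)/def2-SVP in the gas phase came out 2.0 kcal/mol too low, which counts as a hit.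

B: The place of the transition state?

A: On its position: the blind forecast that the transition state would be central holds: the transition state is central.

B: The forming bond?

A: On C8-C1: the blind forecast of 1.95 Å for C8-C1 at the transition state came out 0.16 Å too short.

B: And the breaking one?

A: On C8-C9: the forecast of 1.85 Å for C8-C9 came out 0.12 Å too short, which counts as a hit.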